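Start with what sits on the reacting atoms in `C[C:6]#[N+:3][CH2-:2].CCO[C:8]#[CH:5]>>CCO[C:8]1=[CH:5][CH2:2][N:3]=[C:6]1C`. C6 carries a methyl group and is bonded to N3, and N3 holds the methylene end C2, drawn with the negative charge. On the alkyne, C8 carries the ethoxy group and C5 carries a single hydrogen. C6-C8 and C2-C5 are the two new bonds. The product holds a five-membered ring.

The step drawn here, read from left to right, is a 1,3-dipolar cycloaddition of a nitrile ylide to an alkyne.

The forecaster reasoned that the ylide is among the most reactive dipoles, ready to add to almost any unsaturated partner. The forecaster thought that the ethoxy group raises the filled orbital of the alkyne, and that the empty orbital of the ylide would pair with it. The forecaster argued that the pairing drawn here puts the two nucleophilic ends together, and it judged that the ylide should be reactive enough to carry that cost. For the far end of the step, the forecaster reasoned that using up an unstable, charge-separated dipole and turning a triple bond into a ring double bond should be strongly exothermic.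

Here the level is ωB97M-V/def2-TZVP//B3LYP-D3(BJ)/def2-SVP in the gas phase, energies are told in electronic energy and a barrier is measured from the separated molecules, save where something else is named. On that footing the calculation finds a 7.1 kcal/mol barrier at ωB97M-V/def2-TZVP//B3LYP-D3(BJ)/def2-SVP in the gas phase, in electronic energy, above the separated molecules. The blind forecast of 10.0 kcal/mol for the barrier in electronic energy above the separated molecules at ωB97M-V/def2-TZVP//B3LYP-D3(BJ)/def2-SVP in the gas phase lies 2.9 kcal/mol over the calculated value.

The next kind of energy brings a 7.4 kcal/mol barrier at ωB97M-V/def2-TZVP//B3LYP-D3(BJ)/def2-SVP in the gas phase, in electronic energy with zero-point energy, above the separated molecules. Enthalpy comes after it, with a 7.3 kcal/mol barrier at ωB97M-V/def2-TZVP//B3LYP-D3(BJ)/def2-SVP in the gas phase, in enthalpy, above the separated molecules. Free energy then shows an 18.1 kcal/mol barrier at ωB97M-V/def2-TZVP//B3LYP-D3(BJ)/def2-SVP in the gas phase, in free energy (harmonic, 1 atm), above the separated molecules.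

The treatment of low modes after Grimme places the entropy of each vibration between that of a harmonic oscillator and that of a free rotor, closer to the rotor the softer the vibration, while zero-point energy and enthalpy stay harmonic. That treatment yields a 19.3 kcal/mol barrier at ωB97M-V/def2-TZVP//B3LYP-D3(BJ)/def2-SVP in the gas phase, in free energy (low modes after Grimme, 1 atm), above the separated molecules. For the other standard state, the harmonic treatment shows a 16.2 kcal/mol barrier at ωB97M-V/def2-TZVP//B3LYP-D3(BJ)/def2-SVP in the gas phase, in free energy (harmonic, 1 M), above the separated molecules. The treatment after Grimme shows a 17.4 kcal/mol barrier at ωB97M-V/def2-TZVP//B3LYP-D3(BJ)/def2-SVP in the gas phase, in free energy (low modes after Grimme, 1 M), above the separated molecules.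

So far every count began at the separated molecules. The reactant end of the path holds a complex of the two partners, and the count from there gives an 11.5 kcal/mol barrier at ωB97M-V/def2-TZVP//B3LYP-D3(BJ)/def2-SVP in the gas phase, in electronic energy, above the complex of the two partners. The same complex, taken in free energy, gives a 12.2 kcal/mol barrier at ωB97M-V/def2-TZVP//B3LYP-D3(BJ)/def2-SVP in the gas phase, in free energy (low modes after Grimme, 1 M), above the complex of the two partners.

The path ends at the ring. The step has a reaction energy of -101.5 kcal/mol at ωB97M-V/def2-TZVP//B3LYP-D3(BJ)/def2-SVP in the gas phase, in electronic energy, between the minima at the two ends of the path. It also has a reaction energy of -107.0 kcal/mol at ωB97M-V/def2-TZVP//B3LYP-D3(BJ)/def2-SVP in the gas phase, in electronic energy, between the separate, relaxed molecules of the two sides. The blind forecast of -76.0 kcal/mol for the reaction energy in electronic energy between the separate, relaxed molecules of the two sides at ωB97M-V/def2-TZVP//B3LYP-D3(BJ)/def2-SVP in the gas phase lies 31.0 kcal/mol over the calculated value.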